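`CO[c:7]1[cH:3][cH:1]o[cH:2]1.NC(=O)[CH:9]=[CH2:6]`

Two new bonds have to be made, C1-C9 and C2-C6, and they tie the ring of `CO[c:7]1[cH:3][cH:1]o[cH:2]1` to the alkene carbons of the partner. No bond breaks outright. C9-C6 drops to a single bond, C1-C3 drops to a single bond and C7-C2 drops to a single bond, while C3-C7 rises to a double bond. Written out for the carbamoyl member, the step is `CO[c:7]1[cH:3][cH:1]o[cH:2]1.NC(=O)[CH:9]=[CH2:6]>>CO[C:7]1=[CH:3][C@H:1]2O[C@@H:2]1[CH2:6][C@@H:9]2C(N)=O`. The product keeps the ring oxygen as a bridge between C1 and C2, with C3 and C7 on one side and C6 and C9 on the other. At the transition state of each of the four members, the reacting atoms form a ring of six atoms.

Every member starts from `CO[c:7]1[cH:3][cH:1]o[cH:2]1`, with its methoxy group on C7. What changes is the group on C9. Each of these groups is joined to C9 through a carbonyl carbon, one atom outside the reacting ring, and the members sort by what else that carbonyl carbon carries. It carries nitrogen in the carbamoyl partner `C=CC(N)=O` and in the methylcarbamoyl partner `C=CC(=O)NC`. It carries oxygen in the methoxycarbonyl partner `C=CC(=O)OC` and hydrogen in the formyl partner `C=CC=O`.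

As someone choosing a partner for this ring, I have two questions. How high is the climb for each group, and what else changes from member to member along with it?

Barriers are counted from the separated molecules; unless something else is named they are given in electronic energy, in the gas phase, at ωB97M-V/def2-TZVP//B3LYP-D3(BJ)/def2-SVP. The members are compared by their exo transition states, and the endo ones are left out. In the calculation, the barrier in electronic energy above the separated molecules at ωB97M-V/def2-TZVP//B3LYP-D3(BJ)/def2-SVP in the gas phase for the carbamoyl member, 16.6 kcal/mol, and that for the methoxycarbonyl member, 15.7 kcal/mol, are about the same. The other two groups make the second pair, and here the barrier in electronic energy above the separated molecules at ωB97M-V/def2-TZVP//B3LYP-D3(BJ)/def2-SVP in the gas phase for the formyl member, 15.5 kcal/mol, is lower than that for the methylcarbamoyl member, 17.3 kcal/mol. That leaves a range of 1.8 kcal/mol between the lowest and the highest value of the barrier in electronic energy above the separated molecules at ωB97M-V/def2-TZVP//B3LYP-D3(BJ)/def2-SVP in the gas phase in the series.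

Now the new bond at C9, the carbon that bears the group. How long is C1-C9 at the transition state? In rising order of the length of C1-C9 at the transition state: the methylcarbamoyl member, 2.34 Å, and the carbamoyl member, 2.35 Å, about the same; the methoxycarbonyl member, 2.40 Å; the formyl member, 2.55 Å. Does that distance go along with the barrier here?

Among the four members, in every pair that differs in both, the lower barrier in electronic energy above the separated molecules at ωB97M-V/def2-TZVP//B3LYP-D3(BJ)/def2-SVP in the gas phase goes with the longer C1-C9 distance at the transition state.

The other new bond is C2-C6. In rising order of the length of C2-C6 at the transition state: the formyl member, 1.93 Å; the methoxycarbonyl member, 1.97 Å, and the carbamoyl member, 1.99 Å, and the methylcarbamoyl member, 1.99 Å, about the same. The bond orders are of Wiberg's kind, in the IAO basis, at B3LYP-D3(BJ)/def2-SVP. How far have the two new bonds come, taking two members with different groups? The two forming bonds have made 39% of their change in bond order on average at the transition state of the formyl member, and the transition state of the formyl member is early. The two forming bonds have made 43% of their change in bond order on average at the transition state of the methylcarbamoyl member, and the transition state of the methylcarbamoyl member is central. Which of the two bonds has moved on in each? At the transition state of the formyl member, C1-C9 is less advanced than C2-C6, and C2-C6 is further along than C1-C9 at the transition state of the methylcarbamoyl member. How evenly do the two bonds change in these same two members? The calculation has a synchronicity of 0.59 at the transition state of the formyl member, against a synchronicity of 0.78 at the transition state of the methylcarbamoyl member.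

The remaining quantity is the energy of the whole step, from the starting molecules to the closed product. In rising order of the reaction energy in electronic energy between the separate, relaxed molecules of the two sides at ωB97M-V/def2-TZVP//B3LYP-D3(BJ)/def2-SVP in the gas phase: the carbamoyl member, -22.6 kcal/mol, and the methylcarbamoyl member, -22.5 kcal/mol, about the same; the methoxycarbonyl member, -20.1 kcal/mol; the formyl member, -18.7 kcal/mol. Does the reaction energy go along with the barrier here?

Among the four members, in every pair that differs in both, the lower barrier in electronic energy above the separated molecules at ωB97M-V/def2-TZVP//B3LYP-D3(BJ)/def2-SVP in the gas phase goes with the higher reaction energy between the separate, relaxed molecules of the two sides.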